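A: Here is the whole drawing: `[Au+:4]<-1(<-[P:3](C(C)(C)C)(C)C(C)(C)C)<-[C:2](#[C:5]1C)c1c([NH2:1])cc(Cl)c(S(c2c(O)c3ccccc3c(O)c2)(=O)=O)c1>>[Au:4](<-[P:3](C(C)(C)C)(C)C(C)(C)C)[C:2]1c2c(cc(c(S(=O)(=O)c3cc(c4c(c3O)cccc4)O)c2)Cl)[NH2+:1][C:5]=1C`

B: Both geometries and energies were obtained with OrbMol v2, a neural network potential.

A: Walk me along it, beginning at the far end.

B: The far end is a naphthalene with hydroxyl groups on one of its rings. A carbon of that ring, next to one hydroxyl carbon, carries a sulfonyl group, and the sulfur links it to a benzene ring.

A: Carry on round the benzene ring.

B: Beside the sulfonyl carbon sits a carbon bearing chlorine. Further round we reach the amino group N1, and the ring carbon next to the one holding N1 bears alkyne carbon C2.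

A: Then comes the alkyne.

B: C2 has a triple bond to C5, C5 bears a methyl group, and both alkyne carbons hold Au4. An arrow in the drawing marks a ligand atom that lends electrons to the metal, and arrows from neighbouring carbons stand for one side-on hold. In the starting complex Au4 bears di-tert-butylmethylphosphine. The system is a cation with one charge, taken without a counterion.

A: Which atoms move?

B: By the drawing, C5-N1 forms while Au4-C5 breaks. What happens here is the closure of a five-membered ring by a neighbouring heteroatom on a gold-bound alkyne. The drawn end has an indole skeleton, with C2 carrying Au4, C5 keeping its methyl group, and N1 bearing its hydrogens and the positive sign.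

A: How far apart are C5 and N1 along the way?

B: C5-N1 is 2.29 Å at the top of the barrier and 1.53 Å in the final form.

A: And how does gold leave C5?

B: In the starting form Au4-C5 is 2.30 Å, at the top of the barrier 2.86 Å, in the final form 3.14 Å.

A: What happens on the C2 side of gold?

B: In the starting form Au4-C2 is 2.28 Å, at the top of the barrier 2.11 Å, in the final form 2.07 Å. In the starting form the angle Au4-C2-C5 is 75°, at the top of the barrier 114°, in the final form 134°.

A: Does the alkyne bond itself change?

B: In the starting form C2-C5 is 1.23 Å, at the top of the barrier 1.26 Å, in the final form 1.33 Å.

A: And the angle through gold?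

B: The angle P3-Au4-C2 is 171° at the top of the barrier and 172° in the final form.

A: Now for the energies. How were they obtained?

B: OrbMol v2 imitates ωB97M-V/def2-TZVPD; a small network taught at that level on similar steps corrected its electronic energies.

A: What do they leave out?

B: The electronic energies hold no zero-point energy. The zero is the starting minimum, with gas-phase electronic energy. The path climbs over a 16.3 kcal/mol barrier. The path started from one starting conformer.

A: Where does it finish?

B: The end lies at -0.9 kcal/mol against the start, which counts as level.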